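How high is the barrier of this step, when one saddle point seems to come with several numbers?

Let us read the groups off the drawing, `C[CH:3]=[N+:6]=[N-:5].C[C:1]#[C:7]C(F)(F)F>>C[C@@H:3]1[N:6]=[N:5][C:1](C)=[C:7]1C(F)(F)F`. C3 carries a methyl group and stands next to N6, and N5 is the terminal nitrogen of that chain. In the alkyne, C7 carries the trifluoromethyl group and C1 carries a methyl group. C3-C7 forms, N5-C1 forms, C3-N6 drops to a single bond, and C1-C7 drops from a triple to a double bond. The product holds a five-membered ring.

The step drawn here, read from left to right, is a 1,3-dipolar cycloaddition of a diazo compound to an alkyne.

Before any calculation, you can follow how a forecaster reasoned from these structures. The forecaster reasoned that the trifluoromethyl group would make C7 the electrophilic site, which is probably mistaken, as that group usually makes the far carbon, C1, the electrophilic one. It reasoned that C3 would be the nucleophilic end and, on its view of the alkyne, should attack C7. The forecaster argued that the methyl group on C3 should make the diazo compound a better nucleophile. The forecaster concluded that these effects together should lower the barrier. For the energy of the whole step, the forecaster reasoned that two pi bonds would give way to two sigma bonds, so the step should run downhill.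

Now we need one convention for the numbers: unless something else is named, an energy here is an electronic energy at ωB97M-V/def2-TZVP on geometries from B3LYP-D3(BJ)/def2-SVP in the gas phase and a barrier is counted from the separated molecules. On that footing the calculation gives a 9.7 kcal/mol barrier at ωB97M-V/def2-TZVP//B3LYP-D3(BJ)/def2-SVP in the gas phase, in electronic energy, above the separated molecules. The blind forecast of 12.0 kcal/mol for the barrier in electronic energy above the separated molecules at ωB97M-V/def2-TZVP//B3LYP-D3(BJ)/def2-SVP in the gas phase lies 2.3 kcal/mol over the calculated value.

That bare electronic value is only the first rung, so let us climb through the kinds of energy. Next comes an 11.0 kcal/mol barrier at ωB97M-V/def2-TZVP//B3LYP-D3(BJ)/def2-SVP in the gas phase, in electronic energy with zero-point energy, above the separated molecules. Enthalpy brings a 10.3 kcal/mol barrier at ωB97M-V/def2-TZVP//B3LYP-D3(BJ)/def2-SVP in the gas phase, in enthalpy, above the separated molecules. The harmonic free energy brings a 23.4 kcal/mol barrier at ωB97M-V/def2-TZVP//B3LYP-D3(BJ)/def2-SVP in the gas phase, in free energy (harmonic, 1 atm), above the separated molecules. With low modes after Grimme, the free energy comes to a 23.7 kcal/mol barrier at ωB97M-V/def2-TZVP//B3LYP-D3(BJ)/def2-SVP in the gas phase, in free energy (low modes after Grimme, 1 atm), above the separated molecules.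

One more choice remains. A standard state is the reference pressure or concentration at which every species is taken to stand when a free energy is quoted, and for dissolved species that reference is a molar concentration. On the molar footing, the harmonic treatment brings a 21.5 kcal/mol barrier at ωB97M-V/def2-TZVP//B3LYP-D3(BJ)/def2-SVP in the gas phase, in free energy (harmonic, 1 M), above the separated molecules. The low-mode treatment then gives a 21.8 kcal/mol barrier at ωB97M-V/def2-TZVP//B3LYP-D3(BJ)/def2-SVP in the gas phase, in free energy (low modes after Grimme, 1 M), above the separated molecules.

So far every count began at the separated molecules. The two partners can also meet in a complex, and the count can start there. From that zero the calculation finds a 14.1 kcal/mol barrier at ωB97M-V/def2-TZVP//B3LYP-D3(BJ)/def2-SVP in the gas phase, in electronic energy, above the complex of the two partners. The same zero, with low modes after Grimme, carries a 16.9 kcal/mol barrier at ωB97M-V/def2-TZVP//B3LYP-D3(BJ)/def2-SVP in the gas phase, in free energy (low modes after Grimme, 1 atm), above the complex of the two partners.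

Last, let us look at where the step leads. The path ends with a -58.0 kcal/mol reaction energy at ωB97M-V/def2-TZVP//B3LYP-D3(BJ)/def2-SVP in the gas phase, in electronic energy, between the minima at the two ends of the path. The relaxed molecules show a -62.4 kcal/mol reaction energy at ωB97M-V/def2-TZVP//B3LYP-D3(BJ)/def2-SVP in the gas phase, in electronic energy, between the separate, relaxed molecules of the two sides. The blind forecast of -46.0 kcal/mol for the reaction energy in electronic energy between the separate, relaxed molecules of the two sides at ωB97M-V/def2-TZVP//B3LYP-D3(BJ)/def2-SVP in the gas phase lies 16.4 kcal/mol over the calculated value.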